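`C[C@H](C(F)(F)F)[CH:3]=[O+:4][BH3-:9]`

The bonds to be made and broken, H9-C3 and B9-H9, belong to this reaction: `C[C@H](C(F)(F)F)[CH:3]=[O+:4][BH3-:9]>>C[C@H](C(F)(F)F)[CH2:3][O:4][BH2:9]`. The step drawn here, read from left to right, is a hydride shift from boron to carbon in the Lewis adduct of a borane and a carbonyl compound. On the left stands the adduct of an aldehyde with borane, in which O4 is bonded to C3 and to B9. The drawing places a formal positive charge on O4 and a formal negative charge on B9. B9 bears three hydrogens, H9 among them. C3 bears one hydrogen and a double bond to O4, and its remaining neighbour is a stereocentre carrying a methyl group, a trifluoromethyl group and a hydrogen. On the right stands an alkoxyborane with no formal charges. H9-C3 is the new bond, and C3 carries two hydrogens. B9-H9 is lost, and B9 carries two hydrogens. C3-O4 drops to a single bond, and O4 links C3 and B9 through single bonds. Each reaction energy is taken between the reactant and the product, each at its lowest located minimum; both levels are run on one set of geometries, from B3LYP-D3(BJ)/def2-SVP; electronic energies in the gas phase are used throughout. For this step the calculation gives a reaction energy of -41.5 kcal/mol at B3LYP-D3(BJ)/def2-SVP and of -40.9 kcal/mol at B3LYP-D3(BJ)/def2-TZVP; that is a shift of +0.6 kcal/mol. For this class (253 counted steps), the shift has its median at +1.1 kcal/mol; +0.3 kcal/mol to +1.5 kcal/mol holds eight of ten; this step, one of those counted, lies inside that span. As to a further step of the class, the reaction energy at B3LYP-D3(BJ)/def2-TZVP is estimated as the one at B3LYP-D3(BJ)/def2-SVP plus 1.1 kcal/mol, usually to within 0.8 kcal/mol, that span's farthest reach from its median; such a margin covers the move from one level to the other and says nothing of the error left at the second. Applied to this step, the rule turns -41.5 kcal/mol into -40.4 kcal/mol (plus 1.1 kcal/mol); at B3LYP-D3(BJ)/def2-TZVP the calculation gives -40.9 kcal/mol; the difference, 0.5 kcal/mol, is inside the margin.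

How often such an estimate holds was counted on some computed cases of the class; for further cases it may hold less often.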